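`CO[C:1]([CH:2]=[CH2:5])=[CH2:6].C[N:8]=[O:9]>>CO[C:1]1=[CH:2][CH2:5][O:9][N:8](C)[CH2:6]1`

`FC(F)(F)[C:1]([CH:2]=[CH2:5])=[CH2:6].C[N:8]=[O:9]>>C[N:8]1[CH2:6][C:1](C(F)(F)F)=[CH:2][CH2:5][O:9]1`

As drawn, from left to right, either reaction is a hetero-Diels-Alder reaction of a diene with a heterodienophile.

The single change between the two structures is the group on C1: a methoxy group in the methoxy member, a trifluoromethyl group in the trifluoromethyl member. Everything else in the drawings is shared. In each member the carbon chain C6, C1, C2, C5 is a conjugated diene, with double bonds C6-C1 and C2-C5 joined by the single bond C1-C2. The partner in each is nitrosomethane, with a methyl group on N8 and a double bond N8-O9. Two new bonds form: C6-N8 and C5-O9. No pair of atoms bonded in the reactants is parted in the products. C6-C1 drops to a single bond, C2-C5 drops to a single bond, N8-O9 drops to a single bond, and C1-C2 rises to a double bond. The varied group stands on C1, an inner carbon of the diene. C1 keeps its three neighbours, the group, C2 and C6, and no new bond reaches it. It is directly bonded to C6, which takes the new bond to N8, and lies two bonds from C5. Each product is a six-membered ring of O9, N8, C6, C1, C2 and C5, with oxygen and nitrogen bonded to each other, the methyl group on N8, and the varied group on C1, at one end of the double bond C1-C2.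

A gap is called only where it is larger than 1.0 kcal/mol; all barriers here are electronic energies in the gas phase; the two barriers have one kind of zero: the separated molecules; one set of geometries, from B3LYP-D3(BJ)/def2-SVP, serves both levels.

At M06-2X/def2-TZVP one finds a barrier of 13.8 kcal/mol for the methoxy member and of 9.1 kcal/mol for the trifluoromethyl member; between the two lies a gap of 4.7 kcal/mol, the trifluoromethyl member being the lower.

At ωB97M-V/def2-TZVP the barrier is 15.1 kcal/mol for the methoxy member and 10.2 kcal/mol for the trifluoromethyl member; the gap is 4.9 kcal/mol, and the lower barrier is the trifluoromethyl member's.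

The change from M06-2X/def2-TZVP to ωB97M-V/def2-TZVP moves the methoxy member's barrier by +1.3 kcal/mol and the trifluoromethyl member's by +1.1 kcal/mol; the trifluoromethyl member's barrier less the methoxy member's makes a gap of -4.7 kcal/mol before the change and of -4.9 kcal/mol after, a move of 0.2 kcal/mol.

Among 527 counted pairs that 530 reactions of the class form, by size, the median move is 0.5 kcal/mol for a barrier and 0.2 kcal/mol for a gap, and eight gaps of ten move by 0.4 kcal/mol or less; counted over the 379 pairs whose gap is called at M06-2X/def2-TZVP: the same order at ωB97M-V/def2-TZVP in 361, the other order in none, too close to call in 18; this pair is one of those counted.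

Turning to a further pair of the class, the gap at M06-2X/def2-TZVP stands for the gap at ωB97M-V/def2-TZVP, give or take 0.4 kcal/mol in eight cases of ten; a barrier by itself moves by 0.5 kcal/mol in the median, at least twice as far as a gap (0.2 kcal/mol); what is counted is how the change of level carries through a pair, not the error of either level.

This pair's own move of the gap, 0.2 kcal/mol, lies within the 0.4 kcal/mol of eight in ten; the pair's order holds: the trifluoromethyl member has the lower barrier at M06-2X/def2-TZVP and at ωB97M-V/def2-TZVP.

How often such an estimate holds was counted on some computed cases of the class; for further cases it may hold less often.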